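The groups on the reacting atoms can be read off `C[Si](C)(C)C/[N:8]=[CH:4]/[CH:5]=[CH:6]\[O:9][C:3](C)=O>>C[Si](C)(C)C[N:8]([C:3](C)=O)/[CH:4]=[CH:5]\[CH:6]=[O:9]`: an acetyl group on O9, and on N8 a methylene that carries a trimethylsilyl group. The step drawn here, read from left to right, is a 1,5-shift of an acyl group from oxygen to nitrogen. The reactant is an enol acetate and an imine in one open chain: O9 is bonded to the acetyl carbon C3 and to the vinylic carbon C6, C6 is double-bonded to C5, C5 is singly bonded to C4, and C4 is double-bonded to N8. C4, C5 and C6 each carry one hydrogen. Across the C5-C6 double bond, O9 and C4 are drawn cis. In the product, N8 is an amide nitrogen with three carbon neighbours: C3, C4 and the methylene. The new bond is N8-C3, and O9-C3 breaks. C6-O9 rises to a double bond, and C6 is an aldehyde carbon in the product. C4-C5 rises to a double bond, with N8 and C6 drawn cis across it. N8-C4 drops to a single bond, and C5-C6 drops to a single bond. The zero of every barrier is the reactant at its lowest located minimum; one level serves throughout, B3LYP-D3(BJ)/def2-SVP, and the energies are electronic; every structure stays as optimised in the gas phase; a solvent model changes the energy alone. This step's barrier stands at 7.9 kcal/mol in the gas phase and at 6.0 kcal/mol in a conductor-like polarizable continuum model of acetonitrile; that makes a shift of -1.9 kcal/mol. In the class as counted, 155 steps, the shifts centre on a median of -1.8 kcal/mol, with eight of ten inside -2.9 kcal/mol to -0.5 kcal/mol; this step belongs to those counted and lies within that span. Where a further step of this class comes in, the estimate of the barrier in the conductor-like model of acetonitrile is the value in the gas phase less 1.8 kcal/mol, plus or minus 1.3 kcal/mol, the span's greatest distance from the median; the margin takes up the spread of the shift: how near a continuum model comes to a real solvent is another matter; more than half of the median shift is margin here (1.3 kcal/mol of 1.8 kcal/mol): the direction carries to a further step, the size much less so. Worked through for this step, 7.9 kcal/mol less 1.8 kcal/mol equals 6.1 kcal/mol; in the conductor-like model of acetonitrile the calculation finds 6.0 kcal/mol, and that leaves 0.1 kcal/mol, inside the margin; with nothing taken off the gap would be 1.9 kcal/mol.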